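The drawing comes first: `C/[N+:3]([O-:6])=[CH:4]/C1CC1.CO[C:1]#[CH:9]>>CO[C:1]1=[CH:9][C@@H:4](C2CC2)[N:3](C)[O:6]1`. C4 carries a cyclopropyl group and a hydrogen and is doubly bonded to N3. N3 bears a methyl group and O6. On the other partner C1 carries the methoxy group, and C9 carries a hydrogen. As drawn, from left to right, this step is a 1,3-dipolar cycloaddition of a nitrone to an alkyne.

Which bonds have to change? Two bonds form, C4-C9 and O6-C1, and C4-N3 drops to a single bond. The product holds a five-membered ring of O6, N3, C4, C9 and C1, with a double bond between C1 and C9.

What could be said of the barrier before any calculation? The forecaster reasoned that additions of a nitrone to an alkyne should be slower than additions to an alkene. It thought that the methoxy group would help only somewhat. The cyclopropyl group on C4 and the methyl group on N3 were expected to cost little. And the energy of the whole step? The forecaster reasoned that two new sigma bonds in place of the triple bond and the nitrone pi system should release a great deal of energy. It thought that the enol ether left in the ring would add to that gain. The forecaster mistakenly expected the loss of the nitrone's charge separation to cost something, though losing charge separation in itself normally lowers the energy; it still expected the net gain to stay large.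

What has to be fixed before any figure means anything? Energies are given in electronic energy at ωB97M-V/def2-TZVP//B3LYP-D3(BJ)/def2-SVP in the gas phase and a barrier is counted from the separated molecules, unless something else is named. How high, then, is the saddle point? The calculation arrives at a barrier that comes to 11.5 kcal/mol in electronic energy above the separated molecules at ωB97M-V/def2-TZVP//B3LYP-D3(BJ)/def2-SVP in the gas phase. The blind forecast of 18.0 kcal/mol for the barrier in electronic energy above the separated molecules at ωB97M-V/def2-TZVP//B3LYP-D3(BJ)/def2-SVP in the gas phase lies 6.5 kcal/mol over the calculated value.

Does that figure stay put when only the level changes? Keeping the structures of the saddle point and of the minima on both sides as B3LYP-D3(BJ)/def2-SVP gave them, the barrier in electronic energy above the separated molecules in the gas phase is 6.3 kcal/mol at B3LYP-D3(BJ)/def2-SVP, 11.4 kcal/mol at M06-2X/6-311+G(d,p), 8.1 kcal/mol at M06-2X/6-31G(d), 9.0 kcal/mol at ωB97X-D/def2-SVP and 11.5 kcal/mol at ωB97M-V/def2-TZVP. What does each replacement do, set against the geometry's own level? From B3LYP-D3(BJ)/def2-SVP to M06-2X/6-31G(d)//B3LYP-D3(BJ)/def2-SVP the barrier, counted from the separated molecules, rises by 1.8 kcal/mol; both barriers are in electronic energy in the gas phase. Next, from B3LYP-D3(BJ)/def2-SVP to ωB97X-D/def2-SVP//B3LYP-D3(BJ)/def2-SVP the barrier, counted from the separated molecules, rises by 2.7 kcal/mol; both barriers are in electronic energy in the gas phase. Finally, from B3LYP-D3(BJ)/def2-SVP to M06-2X/6-311+G(d,p)//B3LYP-D3(BJ)/def2-SVP the barrier, counted from the separated molecules, rises by 5.1 kcal/mol; both barriers are in electronic energy in the gas phase.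

Where does the step lead? The path ends with a reaction energy of -51.5 kcal/mol in electronic energy between the minima at the two ends of the path at ωB97M-V/def2-TZVP//B3LYP-D3(BJ)/def2-SVP in the gas phase. Its geometry level gives a reaction energy of -46.5 kcal/mol in electronic energy between the minima at the two ends of the path at B3LYP-D3(BJ)/def2-SVP in the gas phase. The two sides show a reaction energy of -59.7 kcal/mol in electronic energy between the separate, relaxed molecules of the two sides at ωB97M-V/def2-TZVP//B3LYP-D3(BJ)/def2-SVP in the gas phase. The blind forecast of -38.0 kcal/mol for the reaction energy in electronic energy between the separate, relaxed molecules of the two sides at ωB97M-V/def2-TZVP//B3LYP-D3(BJ)/def2-SVP in the gas phase lies 21.7 kcal/mol over the calculated value.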